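Which groups sit on or next to the reacting atoms of `C[C@@H:8]1[CH:2]=[C:3](C(F)(F)F)[CH2:7][C:9]1=[O:4]`? The molecule is a five-membered ring of C8, C2, C3, C7 and C9. C9 is the carbonyl carbon, double-bonded to O4 and joined to both C7 and C8. C8 carries a methyl group and one hydrogen and is a stereocentre. C7 is a methylene with two hydrogens. C3 carries the trifluoromethyl group and stands in the ring double bond C2-C3, with C2 bearing a single hydrogen. So both neighbours of the carbonyl carbon are singly bonded carbons, and one of them bears a methyl group while the other bears only hydrogens.

What must happen to these bonds? The reaction is `C[C@@H:8]1[CH:2]=[C:3](C(F)(F)F)[CH2:7][C:9]1=[O:4]>>C/[CH:8]=[CH:2]/[C:3](C(F)(F)F)=[CH2:7].[C-:9]#[O+:4]`. C8-C9 breaks and C7-C9 breaks, and C9 leaves with O4 as carbon monoxide. C8-C2 rises to a double bond, C3-C7 rises to a double bond, C9-O4 rises to a triple bond, and C2-C3 drops to a single bond. The four remaining ring carbons end up as an open chain with two double bonds, with the trifluoromethyl group still on C3 and C7 now a methylene end.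

Where, then, is the fork? Both paths change the same bonds and differ in the geometry of the new double bond at C8-C2. The E-alkene path leads to `[CH2:7]=[C:3](/[CH:2]=[CH:8]/C)C(F)(F)F`, with the methyl group trans to C3 across that bond. The Z-alkene path leads to `[CH2:7]=[C:3](/[CH:2]=[CH:8]\C)C(F)(F)F`, with the methyl group cis to C3. Carbon monoxide, `[C-]#[O+]`, leaves on both.

What should the structures alone lead one to expect? The forecaster reasoned that C7 and C8 would have to rotate as they let go of C9. It reasoned that C7 with its two hydrogens would impose no preference. The forecaster judged that all discrimination would come from C8. It pictured the methyl group swinging outward into open space on the way to the E-alkene. It pictured the methyl group swinging inward on the way to the Z-alkene, toward C3 and the departing carbon monoxide. There, the forecaster mistakenly thought, the methyl group would collide with the trifluoromethyl group on C3; in fact the trifluoromethyl group points outward, and an inward-swinging methyl group faces the C7 methylene. The forecaster expected that the E-alkene path would have the lower barrier. It also guessed how large the gap between the two paths would be.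

For the energies, the level is ωB97M-V/def2-TZVP//B3LYP-D3(BJ)/def2-SVP in the gas phase and the energies are given in electronic energy, unless something else is named; a barrier is counted from the reactant at its lowest located minimum. As for the order of the two paths, the blind forecast that the E-alkene path would have the lower barrier holds: the barrier in electronic energy above the reactant at its lowest located minimum at ωB97M-V/def2-TZVP//B3LYP-D3(BJ)/def2-SVP in the gas phase on the E-alkene path, 54.0 kcal/mol, is lower than that on the Z-alkene path, 59.4 kcal/mol. The blind forecast of 3.0 kcal/mol for the gap by which the E-alkene path would lie below the other, both barriers taken in electronic energy above the reactant at its lowest located minimum at ωB97M-V/def2-TZVP//B3LYP-D3(BJ)/def2-SVP in the gas phase, came out 2.4 kcal/mol too small.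

How far apart do the two barriers stand? The barrier in electronic energy above the reactant at its lowest located minimum at ωB97M-V/def2-TZVP//B3LYP-D3(BJ)/def2-SVP in the gas phase of the Z-alkene path lies 5.4 kcal/mol above that of the E-alkene path. The E-alkene path is favoured over the Z-alkene path, of the paths computed. A second pair of barriers stands beside these: the barrier in electronic energy above the reactant at its lowest located minimum at B3LYP-D3(BJ)/def2-SVP in the gas phase on the E-alkene path, 51.5 kcal/mol, is lower than that on the Z-alkene path, 56.6 kcal/mol.

And the products, once they have separated from carbon monoxide? The reaction energy in electronic energy between the separate, relaxed molecules of the two sides at ωB97M-V/def2-TZVP//B3LYP-D3(BJ)/def2-SVP in the gas phase on the Z-alkene path, 26.4 kcal/mol, is higher than that on the E-alkene path, 24.2 kcal/mol.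

How far has each path come at its transition state? By bond order is meant the Wiberg bond order in the IAO basis, by charge the IAO charge, at B3LYP-D3(BJ)/def2-SVP. Take the E-alkene path with its two breaking bonds. C8-C9 at the E-alkene transition state, 2.18 Å, is longer than C7-C9, 2.09 Å, and the E-alkene transition state is central.

The Z-alkene path is next. C8-C9 at the Z-alkene transition state, 2.14 Å, and C7-C9, 2.16 Å, are about the same, and at the Z-alkene transition state, C7-C9 and C8-C9 are about equally far along. The Z-alkene transition state is late.

What do the charges on C8, C7 and C9 add? The two paths are about the same in the charge on C8, the charge on C7 and the charge on C9, all at the transition state.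

Where do the two paths part in geometry? Compare each breaking bond across the pair. C8-C9 at the E-alkene transition state, 2.18 Å, is longer than that bond at the Z-alkene transition state, 2.14 Å. C7-C9 at the E-alkene transition state, 2.09 Å, is shorter than that bond at the Z-alkene transition state, 2.16 Å.

And the C7-C9 distance at the transition state: does it go along with the barrier?

In this pair the lower barrier in electronic energy above the reactant at its lowest located minimum at ωB97M-V/def2-TZVP//B3LYP-D3(BJ)/def2-SVP in the gas phase goes with the shorter C7-C9 distance at the transition state.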